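`C[C:6]#[N+:4][O-:1].O=C1C=CC(=O)[CH:9]=[C:8]1Cl`

Both reactions join the same nitrile oxide, `C[C:6]#[N+:4][O-:1]`, to one ring double bond of a quinone, the bond C9-C8. In the chloro member the quinone is `O=C1C=CC(=O)[C:8](Cl)=[CH:9]1`, with a chlorine on C8; in the acetyl member it is `CC(=O)[C:8]1=[CH:9]C(=O)C=CC1=O`, with an acetyl group on that same carbon. Everything else is identical, and C9 carries a hydrogen in both. The varied group therefore sits on an atom that gains a bond: O1-C8 forms at C8, C6-C9 forms at its neighbour C9, the C6-N4 triple bond becomes a double bond, and C9-C8 drops to a single bond. The reacting atoms make a ring of five atoms. In the product C8 bears O1, C9, a ring carbonyl carbon and the varied group, while C9 keeps its hydrogen.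

From these structures the forecaster reasoned that the acetyl group would be a third conjugated carbonyl acceptor sitting directly on the reacting double bond. It would pull density out of that bond and should lower its empty orbital further. Positive character should then gather on C9, which would speed the formation of C6-C9. The chlorine was expected to be a weaker activator. The forecaster argued that its inductive pull would be partly cancelled by lone pairs pushing density back into the double bond. The forecaster concluded that the acetyl member would have the lower barrier, and it guessed a definite size for the gap.

The level is ωB97M-V/def2-TZVP//B3LYP-D3(BJ)/def2-SVP in the gas phase and the energies are given in electronic energy, unless something else is named; a barrier is counted from the separated molecules. The blind forecast that the acetyl member would have the lower barrier holds: the barrier in electronic energy above the separated molecules at ωB97M-V/def2-TZVP//B3LYP-D3(BJ)/def2-SVP in the gas phase for the acetyl member, 3.3 kcal/mol, is lower than that for the chloro member, 8.5 kcal/mol. As for the size of the gap, the blind forecast of 2.0 kcal/mol for the gap by which the acetyl member would lie below the other, both barriers taken in electronic energy above the separated molecules at ωB97M-V/def2-TZVP//B3LYP-D3(BJ)/def2-SVP in the gas phase, came out 3.2 kcal/mol too small. In the calculation, the barrier in electronic energy above the separated molecules at ωB97M-V/def2-TZVP//B3LYP-D3(BJ)/def2-SVP in the gas phase of the acetyl member lies 5.2 kcal/mol below that of the chloro member.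

For a closer look at each transition state, charges are IAO charges and bond orders are Wiberg bond orders in the IAO basis, at B3LYP-D3(BJ)/def2-SVP. The two members are about the same in the C6-C9 distance, the O1-C8 distance, the charge on C6 and the charge on O1, all at the transition state. The varied group stands on C8. The next bond to ask about is O1-C8, with C6-C9 as its partner in closing the ring. At the transition state of the chloro member, O1-C8 is less advanced than C6-C9, and at the transition state of the acetyl member, C6-C9 is further along than O1-C8. The transition state is early in both members.

Two atoms remain, the carbons of the reacting double bond. At C8, the atom that bears the group, the charge on C8 at the transition state of the acetyl member, -0.06 e, is more negative than that at the transition state of the chloro member, -0.02 e. At C9, its neighbour with the hydrogen, the charge on C9 at the transition state of the chloro member, -0.20 e, is more negative than that at the transition state of the acetyl member, -0.17 e.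

The step ends in `CC1=NO[C@]2(Cl)C(=O)C=CC(=O)[C@H]12` for the chloro member and `CC(=O)[C@@]12ON=C(C)[C@@H]1C(=O)C=CC2=O` for the acetyl member, each with a new ring of five atoms fused to the quinone ring. The reaction energy in electronic energy between the separate, relaxed molecules of the two sides at ωB97M-V/def2-TZVP//B3LYP-D3(BJ)/def2-SVP in the gas phase for the acetyl member, -45.4 kcal/mol, is lower than that for the chloro member, -43.7 kcal/mol. A second pair of barriers closes the comparison. The barrier in electronic energy above the separated molecules at B3LYP-D3(BJ)/def2-SVP in the gas phase for the chloro member, 3.7 kcal/mol, is higher than that for the acetyl member, -1.9 kcal/mol.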